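In the step `c1ccccc1OC(/[CH:7]=[CH:1]/c1c(-c2ccccc2)n[nH]c(c1)=O)=O.[CH:9]1C[CH:8]=[CH:2][CH:6]=1>>c1c([nH]nc(-c2ccccc2)c1[C@@H:1]1[C@H:7]([C@H:9]2[CH:6]=[CH:2][C@@H:8]1C2)C(Oc1ccccc1)=O)=O`, the reacting carbons of the substrate are C7 and C1, joined by a double bond and each carrying one hydrogen. C7 bears the carbonyl carbon of a phenyl ester group. C1 bears a carbon of a heterocycle. That ring is six-membered and holds two adjacent nitrogen atoms, one of them carrying hydrogen, together with a ring carbonyl group; a phenyl group stands on the ring carbon next to the point of attachment. The cyclopentadiene offers C8 and C9, each with one hydrogen, tied to each other through a methylene group. C8 is double-bonded to C2, C9 is double-bonded to C6, and C2-C6 is drawn single. Between reactants and product, C1-C8 and C7-C9 form. C7-C1, C8-C2 and C6-C9 drop to single bonds, and C2-C6 becomes a double bond. The reaction is a Diels-Alder reaction. Both energies and geometries were computed with OrbMol v2, a neural network potential. The potential approximates ωB97M-V/def2-TZVPD. A small network trained on similar steps at the potential's target DFT level corrected both geometries and energies.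

The groups on C7 and C1 differ, whereas C8 and C9 carry the same groups. Are C1-C8 and C7-C9 equal in length at the saddle point? C7-C9 at the saddle point, 2.24 Å, is longer than C1-C8, 2.16 Å. Wiberg bond orders and charges come from GFN2-xTB. What are the bond orders of the new bonds? The saddle point has a C1-C8 bond order of 0.33 in the transition structure and a C7-C9 bond order of 0.29. And the bonds drawn double in the reactants? Here the same structure shows a C7-C1 bond order of 1.43 at the transition state, a C8-C2 bond order of 1.44 and a C6-C9 bond order of 1.46. For the bond drawn single between the two double bonds of the cyclopentadiene, the structure has a C2-C6 bond order of 1.41. In which direction has charge moved between the partners? The substrate has taken up electron density at the transition state, and the cyclopentadiene has given up electron density at the transition state. The finished ring has C1-C8 measuring 1.58 Å in the path's last minimum and C7-C9 measuring 1.57 Å at the end of the path.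

How large is the barrier, and where does the step finish? The zero is the complex of both partners, with gas-phase electronic energy. The computation gives a barrier that comes to 17.2 kcal/mol. The balance of the step is an energy change of -22.0 kcal/mol between the path's two minima. The start is one located arrangement of the partners, in one conformer, which need not be the lowest. The carbonyl group on the alkene lies under the diene (endo), and the other approach is not told here.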